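The bonds to be broken in `N#C[C:9]1=[CH:5][CH2:2][S:1](=O)(=O)[CH2:10][CH:8]=[CH:7]1>>N#C/[C:9]([CH:5]=[CH2:2])=[CH:7]/[CH:8]=[CH2:10].O=[S:1]=O` are C2-S1 and C10-S1, and no new bond is drawn between two atoms that stand apart in the reactant. As drawn, from left to right, this step is a cheletropic loss of sulfur dioxide from a 2,7-dihydrothiepine 1,1-dioxide to a hexa-1,3,5-triene whose middle double bond is cis along the chain.

The reactant `N#C[C:9]1=[CH:5][CH2:2][S:1](=O)(=O)[CH2:10][CH:8]=[CH:7]1` is a seven-membered ring of six carbon atoms and one sulfur atom. Going round the ring from S1, the atoms run C2, C5, C9, C7, C8, C10 and back to S1. S1 carries two oxygen atoms, each drawn with a double bond, and both stay on it: the sulfur atom departs with them as `O=[S:1]=O`. The ring holds two double bonds, C5-C9 and C7-C8. C2 and C10 are the two methylene carbons bound to S1, and each bears two hydrogen atoms. Their neighbours in the ring, C5 and C8, are carbons of the two double bonds, and each bears one hydrogen atom. C7 bears one hydrogen atom as well. C9 bears none; it carries the cyano group, the one substituent on the carbon skeleton. The cyano group therefore sits on neither of the two carbons that lose sulfur, and these two carbons are not equivalent as drawn: from C2 the way to C9 runs through C5 alone, whereas from C10 it runs through C8 and C7.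

Loss of both bonds to sulfur leaves the carbon skeleton to be redrawn. C2-C5 rises to a double bond. C8-C10 rises to a double bond. C5-C9 drops to a single bond. C7-C8 drops to a single bond. C9-C7 rises to a double bond. The drawn result is `[CH2:10]=[CH:8]/[CH:7]=[C:9](/C#N)[CH:5]=[CH2:2]`, an open chain of six carbon atoms in the order C2, C5, C9, C7, C8, C10, with its three double bonds separated by two single bonds. C2 and C10 are now the methylene ends of the chain. The cyano group stays on C9, which is now a carbon of the middle double bond and also carries the vinyl group made of C5 and C2. No hydrogen atom moves, and the cyano group is drawn alike on both sides. One molecule goes in, and two come out.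

How far a bond has come means the share that it has made of its change in Wiberg bond order between the path's two ends; energies are electronic, at B3LYP-D3(BJ)/def2-SVP, in the gas phase, counted from the minimum at the reactant end of the path. This step's barrier is 20.1 kcal/mol and its reaction energy +11.7 kcal/mol. The saddle point has C2-S1 at 2.48 Å (bond order 0.21) and C10-S1 at 2.30 Å (bond order 0.31). The 106 steps of its class, computed alike, have a median of 64% for how far the two breaking bonds have come at the saddle point, and eight of ten lie between 59% and 67%; here it is 65% on the mean: this step lies inside that span. These steps split at their median reaction energy, +12.3 kcal/mol: the less uphill half has its saddle points at a median of 63%, the other half at 65%: 2 points apart, the less uphill half the less far along, but step by step the tie is weak (a correlation of +0.47 between reaction energy and progress; under +0.50): in this class the two halves do not part clearly; this step is of the less uphill half. Its class beside two others computed alike, in the order of their median reaction energies; each gives that median and the median of how far the bonds have come at the saddle points: 39 steps of the kind a ring closure of an N-imidoyl nitrile imine to a 4H-1,2,4-triazole: -50.8 kcal/mol, 11%; 185 steps of the kind a 4 pi electrocyclic ring closure of a pentadienyl cation: -20.9 kcal/mol, 29%; this step's own class, 106 steps: +12.3 kcal/mol, 64%. Eight of ten or more of the steps of this step's class keep within 5 points of its median; allow for as much on a next step of the class. With the geometries unchanged, a better level, ωB97M-V/def2-TZVP, gives this step a barrier of 36.9 kcal/mol and a reaction energy of +21.5 kcal/mol. At ωB97M-V/def2-TZVP the median reaction energy for this step's class would be about +22 kcal/mol in place of +12.3 kcal/mol. At ωB97M-V/def2-TZVP the median reaction energy for the ring closure of an N-imidoyl nitrile imine to a 4H-1,2,4-triazole would be about -59 kcal/mol in place of -50.8 kcal/mol.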